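The bonds to be made in `C[c:6]1[cH:2][cH:7]c(=O)o[cH:4]1.COB(OC)[C:8]#[CH:3]>>COB(OC)[C:8]1=[CH:3][C@H:7]2C(=O)O[C@@H:4]1[C:6](C)=[CH:2]2` are C7-C3 and C4-C8. Two bonds form and none breaks outright, while four further bonds change their order.

Which bonds are those four? One drawing of the ring in `C[c:6]1[cH:2][cH:7]c(=O)o[cH:4]1` places double bonds at C7-C2 and C6-C4, with a single bond at C2-C6 between them. In the product C7-C2 drops to a single bond, C6-C4 drops to a single bond, and C2-C6 rises to a double bond. The triple bond C3-C8 of `C#CB(OC)OC` drops to a double bond.

Where on the ring do the new bonds land? The ring has six members: the run of four carbons C7, C2, C6 and C4, then the ring oxygen and the carbonyl carbon. C7 and C4 are the two ends of that run. C7 carries a hydrogen and is bonded to the carbonyl carbon. C4 carries a hydrogen and is bonded to the ring oxygen. C6 carries the methyl group, and C2 carries a hydrogen.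

Which alkyne carbon goes to which end? C3 carries a hydrogen and C8 carries the boron atom with its two methoxy groups. As drawn, C3 joins C7 and C8 joins C4. The boron-bearing carbon therefore ends up next to C4, and so does the methyl-bearing C6.

What does the product look like? Nothing leaves, and every atom of both partners is still there. C7 and C4 are now stereocentres, each with one hydrogen, and three bridges of two atoms span them. One bridge is the ester group, one is the double bond C3 to C8 with the boron group, and one is the double bond C2 to C6 with the methyl group. A new six-membered carbon ring runs through C7, C3, C8, C4, C6 and C2.

No structure was relaxed in a solvent: each number there rests on single points at the gas-phase geometries and is set against the gas phase; energies are electronic, at B3LYP-D3(BJ)/def2-SVP, the barrier counted from the complex of the two partners; 0.5 kcal/mol or less counts as about the same. The calculation finds a barrier of 23.7 kcal/mol in the gas phase for this step.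

With the conductor-like model, acetonitrile raises the barrier by 1.0 kcal/mol; toluene raises it by 0.5 kcal/mol: the second counts as about the same as in the gas phase. With SMD, acetonitrile raises the barrier by 0.9 kcal/mol; toluene raises it by 0.2 kcal/mol: the second counts as about the same as in the gas phase. The conductor-like model and SMD lie within 0.5 kcal/mol of each other in the barrier, for each solvent.

Charges are IAO charges. The labelled atoms are, as drawn, the ring carbons C7, C2, C6 and C4 and the alkyne carbons C3 and C8; at them C7-C3 and C4-C8 form, C2-C6 rises to a double bond, C7-C2 and C6-C4 drop to single bonds, and C3-C8 drops to a double bond. Signs aside, the labelled atoms bear about as much charge at the transition state as at the reactant end of the path. Of every 100 steps computed alike whose labelled atoms bear about as much charge, signs aside, at the transition state, acetonitrile in the conductor-like model lowers the barrier in 46, leaves it about the same in 36 and raises it in 18: this step is one of the 18 with the higher barrier; in SMD acetonitrile raises this step's barrier.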